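How close do the two ends of this cation have to come at the top of the climb, and what does that climb cost? Here is the step as drawn: `CC(C)(C)/[CH:5]=[C:4](\C)[CH+][CH:8]=[CH2:1]>>CC(C)(C)[C@H:5]1[CH2:1][CH+:8]C=[C:4]1C`. As drawn, from left to right, this step is a 4 pi electrocyclic ring closure of a pentadienyl cation.

Start with the drawing. The open chain has its formal positive charge on the unlabelled carbon between C4 and C8. C1 is a methylene end. C5 carries a tert-butyl group and one hydrogen, and its neighbour C4 carries a methyl group. One new bond forms, C1-C5. C1-C8 drops to a single bond, and C4-C5 drops to a single bond. The product is a five-membered ring, with its positive charge drawn on C8 and a double bond from C4 to the unlabelled carbon.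

For what comes next, charges are IAO charges and bond orders are Wiberg bond orders in the IAO basis, at B3LYP-D3(BJ)/def2-SVP. With a tert-butyl group on one of the two closing carbons, how far apart are C1 and C5 at the saddle point? How much of the new bond is there, and how much of the two drawn double bonds remains? Does either closing carbon take on charge on the way up?

The optimised structure at the top has a C1-C5 distance of 2.33 Å at the transition state, and the ring ends up with a C1-C5 distance of 1.54 Å at the product end of the path. The new bond stands at a bond order of 0.31 for C1-C5 at the transition state, and C1-C5 has covered 23% of the way to its product bond order. The two bonds that give way stand at a bond order of 1.52 for C1-C8 and a bond order of 1.33 for C4-C5. This is an early transition state, and along the path the bonds change in one stage.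

On the charge question, C1 starts with -0.16 e on C1 at the reactant end of the path and reaches -0.18 e on C1 at the transition state. Its partner C5 starts with 0.06 e on C5 at the reactant end of the path and reaches 0.02 e on C5 at the transition state.

Now the cost. Barriers are counted from the reactant at its lowest located minimum; unless something else is named they are given in electronic energy, in the gas phase, at ωB97M-V/def2-TZVP//B3LYP-D3(BJ)/def2-SVP. The calculation gives a barrier in electronic energy above the reactant at its lowest located minimum at ωB97M-V/def2-TZVP//B3LYP-D3(BJ)/def2-SVP in the gas phase that comes to 6.7 kcal/mol. What does a polar medium do to that climb? Going from the gas phase to the SMD (solvation model based on density) continuum model of acetonitrile at B3LYP-D3(BJ)/def2-SVP, in electronic energy, lowers the barrier, counted from the reactant at its lowest located minimum, by 2.0 kcal/mol.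

And where does the step end? The closed ring comes out with a reaction energy in electronic energy between the separate, relaxed molecules of the two sides at ωB97M-V/def2-TZVP//B3LYP-D3(BJ)/def2-SVP in the gas phase that comes to -23.3 kcal/mol.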